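`N#CC[CH:2]=[CH2:6].Fc1c(F)c(F)c([C:8](=[O:3])[O:10][OH:1])c(F)c1F>>N#CC[C@@H:2]1[CH2:6][O:1]1.Fc1c(F)c(F)c([C:8]([OH:3])=[O:10])c(F)c1F`

`N#CC[CH:2]=[CH2:6].Clc1ccc([C:8](=[O:3])[O:10][OH:1])cc1>>N#CC[C@H:2]1[CH2:6][O:1]1.Clc1ccc([C:8]([OH:3])=[O:10])cc1`

Each of the two reactions drawn here, read from left to right, is an epoxidation of an alkene by a peracid (the Prilezhaev reaction).

The alkene is the same molecule in the pentafluorophenyl member and the 4-chlorophenyl member: C2 and C6 are joined by a double bond, C6 is a methylene end, and C2 carries a cyanomethyl group. The peracid has the same reacting chain in both members: C8 is double-bonded to O3 and single-bonded to O10, O10 is bonded to O1, and O1 carries H1. O1 is the oxygen transferred to the alkene. Two new bonds to it form, C6-O1 and C2-O1, while O1-O10 and O1-H1 break. H1 ends on O3, where H1-O3 forms. C6-C2 drops to a single bond, C8-O3 drops to a single bond, and O10-C8 rises to a double bond.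

The one changed group is the aromatic ring on C8. In the pentafluorophenyl member, that ring bears five fluorine atoms; in the 4-chlorophenyl member, it bears one chlorine atom, para to the ring carbon bonded to C8. C8 keeps its three neighbours and stands next to O3 and O10, whose bonding changes. No bond to the ring or within it forms or breaks.

Each member gives an epoxide, a three-membered ring of C2, C6 and O1 with the cyanomethyl group still on C2, and a carboxylic acid in which O3 is the hydroxyl oxygen and O10 the carbonyl oxygen. C2 is a stereocentre in the epoxide, and the two members draw it as mirror images, but the hand drawn is arbitrary: each reaction gives both enantiomers.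

Every barrier below is an electronic energy in the gas phase; no structure is optimised anew for either level: the geometries are those of B3LYP-D3(BJ)/def2-SVP; at 1.0 kcal/mol or less a gap counts as too close to call; both members' barriers are counted from the separated molecules.

At B3LYP-D3(BJ)/def2-SVP one finds a barrier of 13.4 kcal/mol for the pentafluorophenyl member and of 14.9 kcal/mol for the 4-chlorophenyl member; between the two lies a gap of 1.5 kcal/mol, the pentafluorophenyl member being the lower.

At B3LYP-D3(BJ)/def2-TZVP, the pentafluorophenyl member has a barrier of 14.7 kcal/mol and the 4-chlorophenyl member one of 16.5 kcal/mol: the pentafluorophenyl member has the lower barrier, by 1.8 kcal/mol.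

Going from B3LYP-D3(BJ)/def2-SVP to B3LYP-D3(BJ)/def2-TZVP, the barrier of the pentafluorophenyl member moves by +1.3 kcal/mol, that of the 4-chlorophenyl member by +1.6 kcal/mol; the gap, the 4-chlorophenyl member's barrier less the pentafluorophenyl member's, goes from +1.5 kcal/mol to +1.8 kcal/mol: a move of 0.3 kcal/mol.

Across 551 counted pairs of 404 reactions in this class, the sizes of the moves have these medians: 1.8 kcal/mol for a barrier, 0.5 kcal/mol for a gap; for eight of ten gaps the move is 1.0 kcal/mol or less; the order that is called at B3LYP-D3(BJ)/def2-SVP, in 390 pairs, stands at B3LYP-D3(BJ)/def2-TZVP in 355, is turned round in none and is too close to call in 35; the count takes in this pair too.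

Turning to a further pair of the class, the gap at B3LYP-D3(BJ)/def2-TZVP is estimated as the gap at B3LYP-D3(BJ)/def2-SVP, plus or minus 1.0 kcal/mol in eight cases of ten; the barriers themselves move at least twice as far: 1.8 kcal/mol in the median against 0.5 kcal/mol; none of these numbers says how accurate either level is.

This pair's gap moves by 0.3 kcal/mol, within the allowance of 1.0 kcal/mol; the pentafluorophenyl member has the lower barrier at B3LYP-D3(BJ)/def2-SVP and at B3LYP-D3(BJ)/def2-TZVP alike: the order holds.

How often such an estimate holds was counted on some computed cases of the class; for further cases it may hold less often.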